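Student: When someone quotes the barrier of this cycloaddition, which number do they mean?

Let us start from the drawn structures. The first molecule, `[CH:4]#[N+:7][O-:2]`, is a chain of three heavy atoms: C4 carries one hydrogen, N7 in the middle bears the formal positive charge, and O2 at the end bears the negative one. The second, `[CH2:5]=[CH:6]C(=O)OCC#N`, has a double bond between C5 and C6. C5 is a plain methylene end, and C6 carries the ester group, whose oxygen continues into a methylene group and a cyano group. In the product `N#CCOC(=O)[C@H:6]1[CH2:5][CH:4]=[N:7][O:2]1` the bond C4-C5 forms and the bond O2-C6 forms, so a ring closes, and C6 becomes a stereocentre. At the transition state the reacting atoms form a ring of five atoms, and the ester carbonyl group is s-cis to the reacting C5-C6 double bond.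

What would one expect from this alone? The forecaster reasoned that the ester group next to the double bond should strengthen the interaction with the occupied orbital of the three-atom partner. It expected the remote cyano group to trim the climb slightly. For the reaction energy, the forecaster argued that trading pi bonds for two sigma bonds should release a great deal of energy, and that the lost conjugation of the ester would take a little of it back.

Now a convention is needed: energies are given in electronic energy at ωB97M-V/def2-TZVP//B3LYP-D3(BJ)/def2-SVP in the gas phase, unless something else is named, and a barrier is counted from the separated molecules. For the saddle point the calculation finds a barrier in electronic energy above the separated molecules at ωB97M-V/def2-TZVP//B3LYP-D3(BJ)/def2-SVP in the gas phase that comes to 10.8 kcal/mol. On that height, the blind forecast of 10.0 kcal/mol for the barrier in electronic energy above the separated molecules at ωB97M-V/def2-TZVP//B3LYP-D3(BJ)/def2-SVP in the gas phase came out 0.8 kcal/mol too low, which counts as a hit. The product side comes with a -45.8 kcal/mol reaction energy in electronic energy between the separate, relaxed molecules of the two sides at ωB97M-V/def2-TZVP//B3LYP-D3(BJ)/def2-SVP in the gas phase. The blind forecast of -46.0 kcal/mol for the reaction energy in electronic energy between the separate, relaxed molecules of the two sides at ωB97M-V/def2-TZVP//B3LYP-D3(BJ)/def2-SVP in the gas phase came out 0.2 kcal/mol too low, which counts as a hit.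

That is only one of the correct answers to your question. Take the kinds of energy one at a time. With the vibrational ground level included, going from electronic energy to electronic energy with zero-point energy at B3LYP-D3(BJ)/def2-SVP in the gas phase raises the barrier, counted from the separated molecules, by 1.5 kcal/mol. With thermal terms, going from electronic energy to enthalpy at B3LYP-D3(BJ)/def2-SVP in the gas phase moves the barrier, counted from the separated molecules, by 0.5 kcal/mol, which counts as about the same. The next change of kind is the one you will notice: going from electronic energy to free energy (harmonic, 1 atm) at B3LYP-D3(BJ)/def2-SVP in the gas phase raises the barrier, counted from the separated molecules, by 12.4 kcal/mol. Treating the soft vibrations differently, one obtains a barrier in free energy (low modes after Grimme, 1 atm) above the separated molecules at ωB97M-V/def2-TZVP//B3LYP-D3(BJ)/def2-SVP in the gas phase that comes to 23.7 kcal/mol.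

The last choice is the standard state. The standard state of a free energy for dissolved species fixes every species at a concentration of one mole per litre, where the gas convention fixes a pressure of one atmosphere. With that convention the same saddle point shows a barrier in free energy (low modes after Grimme, 1 M) above the separated molecules at ωB97M-V/def2-TZVP//B3LYP-D3(BJ)/def2-SVP in the gas phase that comes to 21.8 kcal/mol.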